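What could the forecaster see? Only the drawn structures, the list of bonds that change, and the question. No energy, no geometry, no bond order. I put myself in the same seat and read the structures.

The reactant is `N[C:4](=[C:9]=[CH2:5])[NH2:7]`. C4 carries two amino groups and is doubly bonded to C9. C9 is doubly bonded to the methylene carbon C5. The product is `N[C:4]#[C:9][CH2:5][NH2:7]`. There N7 sits on C5, and one amino group remains on C4. So I list the changes. C5-N7 forms. N7-C4 breaks. C5-C9 drops to a single bond. The bond between C4 and C9 is drawn double in the reactant and triple in the product. The reacting atoms C4, C9, C5 and N7 make a ring of four atoms at the transition state.

Now the forecast. The forecaster reasoned that a shift through so small a ring should be costly, since the migrating nitrogen would have to be bound to both termini at once. It reasoned that the three cumulated carbons would have to bend to let the bridge close. The forecaster thought the lone pair on N7 could begin to donate into C5 as the old bond loosens, and it thought this would ease the cost somewhat. The forecaster argued that the amino group staying on C4 should help C4 bear the loss of N7. Even so, the forecaster judged the bond to be broken a strong one, and it expected a high barrier. On geometry, the forecaster pictured a symmetric-looking bridge with both carbon-nitrogen contacts long. It expected the breaking bond to be stretched somewhat less than the forming bond would be open. The forecaster concluded that the transition state should be central.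

That is the expectation. I commit to it and turn to the calculation.

The saddle point and the energies are the RGD1 data set's: electronic energies at B3LYP-D3/TZVP in the gas phase, each side as the set optimised it. The set assigned the saddle point to this reaction with a trained classifier and reports no path followed from it at a DFT level. Bond orders (Wiberg, IAO basis) and IAO charges are ours, at B3LYP-D3(BJ)/def2-SVP on the set's geometries.

I take the geometry of the ring before anything else. The new contact comes out as a C5-N7 distance of 1.86 Å at the transition state. For this bond, the forecast of 1.95 Å for C5-N7 came out 0.09 Å too long, which counts as a hit. Next the old bond. The optimised saddle point has an N7-C4 distance of 1.57 Å. Here the forecast of 1.85 Å for N7-C4 came out 0.28 Å too long.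

How far has each bond changed in this one picture? In bond order I find C5-N7 with a bond order of 0.58 and N7-C4 with a bond order of 0.82. As shares of the whole change: C5-N7 stands at 56% of its change in bond order, and N7-C4 stands at 24% of its change in bond order. The carbon skeleton shows C5-C9 with a bond order of 1.30 and C4-C9 with a bond order of 1.84. Averaged, the two forming and breaking bonds have made 40% of their change in bond order on average. The same picture carries a synchronicity of 0.59 at the transition state. On the look of the saddle point, the blind forecast that the transition state would be central holds: this is a central transition state.

Now the energies. Between the two sides the calculation gives a reaction energy of 9.9 kcal/mol. For the way back I read a reverse barrier above the product that comes to 60.9 kcal/mol. The forward climb is the last item, and it comes out as a barrier of 70.7 kcal/mol above the reactant. Against that number, the blind forecast of 48.0 kcal/mol for the barrier came out 22.7 kcal/mol too low.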